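`C[C:7]1=[CH:6][C:3](=O)[C@H:1]1OC(F)(F)F`

How high is the barrier for opening this four-membered ring, and how far does that number differ from one setting to the next?

Let us take it slowly and start with the groups on the ring. C1 carries one hydrogen and the trifluoromethoxy group, joined through its oxygen. Its neighbour C3 is the carbonyl carbon, with a double bond to oxygen. C6 carries one hydrogen, and C7 carries the methyl group. The reaction as drawn is `C[C:7]1=[CH:6][C:3](=O)[C@H:1]1OC(F)(F)F>>C/[C:7]([CH:6]=[C:3]=O)=[CH:1]\OC(F)(F)F`.

Now walk round the left side of the arrow. The ring has four carbons: C1 is bonded to C3 and C7, C6 is bonded to C3 and C7, and the one double bond inside the ring is C6-C7. C1 is the one ring carbon with four single bonds, and it is a stereocentre as drawn.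

Then compare the right side, atom by atom. C1 and C3 have no bond between them there, and the ring is gone: a chain runs from C1 through C7 and C6 to C3 and ends at the carbonyl oxygen. So C3-C1 breaks. No new connection appears, since every pair of bonded atoms on the right is bonded on the left too. What remains is a shift of double bonds along the chain. C7-C1 rises to a double bond, C6-C7 drops to a single bond, and C3-C6 rises to a double bond. C3 now has two double bonds, one to C6 and one to oxygen, and that arrangement makes the product a ketene. C1 is no stereocentre in the product, and the drawing places the methyl group and the trifluoromethoxy group on the same side of the double bond C7-C1. All four bond changes belong to the same step, so one saddle point stands between reactant and product.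

Each number in a solvent rests on single points at the gas-phase geometries, in electronic energy at B3LYP-D3(BJ)/def2-SVP, and is set against the gas phase; the barrier is counted from the minimum at the reactant end of the path; up to 0.5 kcal/mol counts as about the same. In the calculation, the ring opening has a barrier of 22.7 kcal/mol in the gas phase. The conductor-like model raises the barrier by 1.9 kcal/mol in acetonitrile and raises it by 1.0 kcal/mol in toluene. SMD raises the barrier by 2.4 kcal/mol in acetonitrile and raises it by 1.6 kcal/mol in toluene. The two continuum models part most for toluene: SMD gives a barrier 0.6 kcal/mol higher than the conductor-like model. By charge is meant the IAO charge. The labelled atoms are C1, C3, C6 and C7, the four carbons of the ring as drawn; at them C3-C1 breaks, C3-C6 and C7-C1 rise to double bonds, and C6-C7 drops to a single bond. Signs aside, the labelled atoms bear 0.14 e more charge at the transition state than at the reactant end of the path. Take 100 steps computed alike whose labelled atoms bear over 0.10 e more charge, signs aside, at the transition state: acetonitrile in the conductor-like model lowers the barrier in 64 of them, leaves it about the same in 21 and raises it in 15; this step is among the 15 with the higher barrier; in SMD acetonitrile raises this step's barrier.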